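Student: If I only have the drawn structures of this step, how high a barrier and what kind of saddle point would I guess, and what does the calculation give?

Tutor: Let us start where the forecaster started, with nothing but the drawing. The forecaster pictured a four-centre exchange with every change passing through one small ring. Here is the drawing itself: `N[CH:6]=[O:8].C=[C:2](N)[NH2:5]>>C=[C:2](N)[O:8][CH:6](N)[NH2:5]`. To have names for the molecules, partner A is `N[CH:6]=[O:8]`, which bears C6 and O8, and partner B is `C=[C:2](N)[NH2:5]`, which bears C2 and N5. Reading the structures, C6-N5 forms, C2-O8 forms and C2-N5 breaks. The carbonyl bond C6-O8 drops to a single bond. No hydrogen moves, and the carbon-carbon double bond next to C2 is drawn the same on both sides.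

From this picture the forecaster argued toward a costly step. It reasoned that a ring of four atoms should allow only poor overlap between the orbitals that must meet. The forecaster thought that the lone pair of N5 would feed into the neighbouring double bond and should stiffen the bond that has to go. The forecaster judged that C2 would be a reluctant target for the carbonyl oxygen, and it reasoned that this oxygen should be a weak nucleophile. To the forecaster, the amino group on C6 should blunt that carbon toward the incoming N5. The forecaster assumed that the second amino group on C2 could steady some positive character there. Weighing these, the forecaster concluded that the two molecules would be badly suited to each other and that the barrier should be that of an uncatalysed four-centre addition to a carbonyl group.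

On the look of the saddle point, the forecaster reasoned that the product would give up the stabilisation of the amide and of the doubly amino-substituted alkene. It expected the saddle point to lie late for that reason. The forecaster inferred that the departing bond should already be stretched there and that the new bond from N5 to C6 should already be rather short.

Now the calculation, beginning with geometry. In the optimised saddle point the reacting atoms C2, N5, C6 and O8 form a ring of four atoms. The new bond to nitrogen appears there as C6-N5 at 1.50 Å at the transition state, on its way to C6-N5 at 1.43 Å at the product end of the path. On this distance, the blind forecast of 1.75 Å for C6-N5 at the transition state came out 0.25 Å too long. The bond that is given up starts as C2-N5 at 1.41 Å at the reactant end of the path and shows up in the saddle-point structure as C2-N5 at 1.74 Å at the transition state. The forecast of 2.05 Å for C2-N5 came out 0.31 Å too long. The third bond, the one from oxygen, is found as C2-O8 at 1.72 Å.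

How far has each bond come electronically? One convention is needed for that: charges are IAO charges and bond orders are Wiberg bond orders in the IAO basis, at B3LYP-D3(BJ)/def2-SVP. With it, C6-N5 stands at 86% of its change in bond order at the transition state, while C2-O8 stands at 53% of its change in bond order and C2-N5 stands at 46% of its change in bond order. Over the whole ring, the three forming and breaking bonds have made 62% of their change in bond order on average. Regarding the position of the saddle point on the path, the blind forecast that the transition state would be late holds: the saddle point is late.

That leaves the height. A word on bookkeeping: unless something else is named, an energy here is an electronic energy at ωB97M-V/def2-TZVP on geometries from B3LYP-D3(BJ)/def2-SVP in the gas phase, and a barrier is counted from the complex of the two partners. The end of the path lies at a reaction energy of 14.6 kcal/mol in electronic energy between the minima at the two ends of the path at ωB97M-V/def2-TZVP//B3LYP-D3(BJ)/def2-SVP in the gas phase. For the climb itself the computed result is a barrier of 67.3 kcal/mol in electronic energy above the complex of the two partners at ωB97M-V/def2-TZVP//B3LYP-D3(BJ)/def2-SVP in the gas phase. For your calibration on the height, the blind forecast of 45.0 kcal/mol for the barrier in electronic energy above the complex of the two partners at ωB97M-V/def2-TZVP//B3LYP-D3(BJ)/def2-SVP in the gas phase came out 22.3 kcal/mol too low.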